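The forecaster thought first of the two-nitrogen bridge across the bicycle. The step as drawn is `COC(=O)[C@@:4]12[N:5]=[N:6][C@@H:11]([N:8]=[N:1]1)[C:3](C)=[C:9]2SC>>COC(=O)[c:4]1[n:5][n:6][cH:11][c:3](C)[c:9]1SC.[N:8]#[N:1]`. The step drawn here, read from left to right, is a retro-Diels-Alder loss of dinitrogen from the bicyclic adduct of an azine and an alkyne.

Read from the labels, the left side holds a six-membered ring of C4, N5, N6, C11, C3 and C9. N1 and N8 join C4 to C11 across that ring, and a double bond is drawn between them. C4 carries the ester group, C9 the methylthio group, C3 the methyl group and C11 a hydrogen. Within the ring, N6-N5 and C9-C3 are drawn double. The right side shows the same six ring atoms as an aromatic ring, with the same groups in their places, and beside it stands dinitrogen. Two bonds break, C4-N1 and N8-C11, and N1 and N8 leave as one molecule.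

From these structures alone, the forecaster reasoned that a very stable diatomic would leave and that an aromatic ring would be born. The driving force should therefore be enormous. The transition state should then come early, and the breaking bonds should be stretched only modestly beyond their resting length. The forecaster expected the new aromatic ring to lower the barrier further. The forecaster also argued that the two breaking bonds need not stretch equally. It reasoned that the ester group on C4 could accept developing electron density. The forecaster judged that the greater crowding at this quaternary carbon would favour earlier release as well. The forecaster expected a slight lag in N8-C11 at the hydrogen-bearing C11. At the transition state, C4-N1 should thus be somewhat longer than N8-C11.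

The calculation locates a saddle point for this step, with a single imaginary frequency of 423i cm-1. The path runs in one stage. C4-N1 makes up 50% of the stretching of the two breaking bonds in the imaginary mode, and N8-C11 makes up 50% of the stretching of the two breaking bonds in the imaginary mode.

How high is the climb to that saddle point? For the energies of this step, energies are given in electronic energy with zero-point energy at ωB97M-V/def2-TZVP//B3LYP-D3(BJ)/def2-SVP in the gas phase and a barrier is counted from the reactant at its lowest located minimum, unless something else is named. The calculation arrives at a barrier that comes to 1.8 kcal/mol in electronic energy with zero-point energy above the reactant at its lowest located minimum at ωB97M-V/def2-TZVP//B3LYP-D3(BJ)/def2-SVP in the gas phase. The blind forecast of 18.0 kcal/mol for the barrier in electronic energy with zero-point energy above the reactant at its lowest located minimum at ωB97M-V/def2-TZVP//B3LYP-D3(BJ)/def2-SVP in the gas phase turned out 16.2 kcal/mol too high. The energy of the whole step appears as a reaction energy that comes to -62.7 kcal/mol in electronic energy with zero-point energy between the separate, relaxed molecules of the two sides at ωB97M-V/def2-TZVP//B3LYP-D3(BJ)/def2-SVP in the gas phase.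

How far have the two carbon-nitrogen bonds stretched at the saddle point? The ester-bearing bridgehead has C4-N1 at 1.52 Å at the reactant end of the path and C4-N1 at 1.72 Å at the transition state. The forecast of 2.08 Å for C4-N1 turned out 0.36 Å too long. The hydrogen-bearing bridgehead has N8-C11 at 1.51 Å at the reactant end of the path and N8-C11 at 1.68 Å at the transition state. The forecast of 1.98 Å for N8-C11 turned out 0.30 Å too long. Set side by side, N8-C11 at the transition state, 1.68 Å, is shorter than C4-N1, 1.72 Å.

Lengths give one view of the saddle point, and bond orders and charges give another. Here, charges are IAO charges and bond orders are Wiberg bond orders in the IAO basis, at B3LYP-D3(BJ)/def2-SVP. The bond order of C4-N1 at the transition state, 0.67, and that of N8-C11, 0.71, are about the same. The departing nitrogen pair shows an N1-N8 bond order of 2.22 at the transition state. Within the ring that remains, the optimised structure has an N6-N5 bond order of 1.80 and a C9-C3 bond order of 1.65. On the bridge itself, the calculation sets N1 with a charge of -0.07 e at the reactant end of the path beside N1 with a charge of -0.03 e at the transition state. Its partner has N8 with a charge of -0.08 e at the reactant end of the path and N8 with a charge of -0.04 e at the transition state.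

What remains is the position of the saddle point along the path. C4-N1 has covered 27% of the way to its product bond order, and N8-C11 has covered 24% of the way to its product bond order. C4-N1 and N8-C11 are about equally far along at the transition state. Along the path C4-N1 and N8-C11 change together, and the computed structure has a synchronicity of 0.94 at the transition state. On average the two breaking bonds stand at 25% of their change in bond order at the transition state. The blind forecast that the transition state would be early holds: this is an early transition state.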